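Which groups sit at the reacting atoms? Start with the drawing: `[CH:6]#[N+:7][CH2-:5].C[C:8](C1CC1)=[CH2:1]>>C[C@@:8]1(C2CC2)[CH:6]=[N:7][CH2:5][CH2:1]1`. As drawn, from left to right, this step is a 1,3-dipolar cycloaddition of a nitrile ylide to an alkene. In `[CH:6]#[N+:7][CH2-:5]` you have a chain of three atoms: C6 carries one hydrogen and a triple bond to N7, N7 bears the formal positive charge, and C5, a methylene carbon on N7, bears the formal negative charge. What does `[CH2:1]=[C:8](C)C1CC1` bring? Its double bond joins C1, a terminal methylene carbon, to C8, and C8 carries a methyl group and a cyclopropyl group. Which bonds change? C6-C8 forms and C5-C1 forms, while C8-C1 drops to a single bond. And the product, `C[C@@:8]1(C2CC2)[CH:6]=[N:7][CH2:5][CH2:1]1`? You see a five-membered ring with a double bond from nitrogen to carbon, and its atoms carry zero formal charge. C8 is drawn with a defined configuration. A barrier is counted from the separated molecules; the structures are the gas-phase ones throughout, and a solvent model is laid on them in single-point calculations; every barrier here is an electronic energy at B3LYP-D3(BJ)/def2-SVP. From the gas phase to a conductor-like polarizable continuum model of acetonitrile this step's barrier goes from 6.9 kcal/mol to 9.4 kcal/mol; the shift with the change of medium is +2.5 kcal/mol. In the class as counted, 166 steps, the shift of the barrier has +1.8 kcal/mol as its median and +0.8 kcal/mol to +2.7 kcal/mol as the span of eight in ten; this step, itself counted, lies within that span. If a further step of this class is in question, the barrier in the gas phase plus 1.8 kcal/mol serves as the estimate of the one in the conductor-like model of acetonitrile, plus or minus 1.0 kcal/mol (so far does the span reach from its median); the margin speaks of the shift alone and leaves open whether the continuum model is right; with 1.0 kcal/mol of margin on 1.8 kcal/mol, eight cases of ten share the sign of the shift, while its size runs from +0.8 kcal/mol to +2.7 kcal/mol. On the present step 6.9 kcal/mol plus 1.8 kcal/mol comes out at 8.7 kcal/mol, and the calculation in the conductor-like model of acetonitrile has 9.4 kcal/mol; the gap, 0.7 kcal/mol, lies inside the margin; without the 1.8 kcal/mol of the rule the gap is 2.5 kcal/mol.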